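Let us start with what the forecaster could see: the structures, the bonds that change, the level, the medium and the question asked. It saw no number of the calculation, and for a while you and I will stay at its side. You get the same view: `CN/[C:6](=[N:1]/[H])[CH:2](C)C.[O:9]=[CH2:3]>>CN[C:6]#[N:1].C[CH:2](C)[CH2:3][OH:9]`. Partner A is `[H]/[N:1]=[C:6](/NC)[CH:2](C)C`, which bears N1, C2, H1 and C6, and partner B is `[CH2:3]=[O:9]`, which bears C3 and O9.

Read the left side first. C6 carries three groups: N1 with its hydrogen H1, a methylamino group and the isopropyl carbon C2. C2 bears two methyl groups. In partner B, C3 is double-bonded to O9. Now the right side. C6 has kept N1 and the methylamino group, C2 is bonded to C3, and the former H1 is bonded to O9. What must change? Two bonds form, C2-C3 and O9-H1, and two break, C2-C6 and H1-N1. C6-N1 rises to a triple bond, and C3-O9 drops to a single bond. Which atoms take part? N1, H1, O9, C3, C2 and C6 form a ring of six atoms at the transition state.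

What would you make of this with the structures alone? The forecaster reasoned that C2-C6 was a saturated carbon-carbon bond that had to break with the new C2-C3 bond as its one payment. The forecaster judged that carbon would migrate poorly because it could not bridge as easily as hydrogen. It reasoned that the intrinsic difficulty of this alkyl shift would dominate the barrier. The forecaster expected the hydrogen transfer to be advanced at the transition state, while the carbon-carbon rearrangement should still trail it. The forecaster also guessed a length for each of the two bonds that form. The forecaster concluded that bond making and bond breaking would balance, so that the transition state should sit centrally.

Now turn to the calculation. How high is the climb? Energies are given in electronic energy at B3LYP-D3(BJ)/def2-SVP in the gas phase, unless something else is named, and a barrier is counted from the separated molecules. The calculation returns a barrier in electronic energy above the separated molecules at B3LYP-D3(BJ)/def2-SVP in the gas phase that comes to 67.4 kcal/mol. The blind forecast of 40.0 kcal/mol for the barrier in electronic energy above the separated molecules at B3LYP-D3(BJ)/def2-SVP in the gas phase lies 27.4 kcal/mol under the calculated value.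

Where does that energy go? The step spends 86.2 kcal/mol of electronic energy to distort partner A into its transition-state shape at B3LYP-D3(BJ)/def2-SVP in the gas phase. It also spends 10.2 kcal/mol of electronic energy to distort partner B into its transition-state shape at B3LYP-D3(BJ)/def2-SVP in the gas phase. Against these stands an electronic interaction energy of -29.1 kcal/mol between the two distorted partners at the transition state at B3LYP-D3(BJ)/def2-SVP in the gas phase.

What about the geometry of the saddle point? Take the carbon-carbon bond that forms. The optimised structure has C2-C3 measuring 2.16 Å at the transition state, against C2-C3 measuring 1.54 Å at the product end of the path. The blind forecast of 2.20 Å for C2-C3 at the transition state is 0.04 Å longer than the calculated value and counts as a hit. Go across the ring to the oxygen. There the structure has O9-H1 measuring 1.34 Å, against O9-H1 measuring 0.97 Å at the product end of the path. The blind forecast of 1.25 Å for O9-H1 at the transition state is 0.09 Å shorter than the calculated value and counts as a hit.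

And the two bonds that break? For the carbon-carbon one, the path opens with C2-C6 measuring 1.53 Å at the reactant end of the path and arrives at C2-C6 measuring 2.24 Å at the transition state. For the bond from nitrogen to its hydrogen, the path opens with H1-N1 measuring 1.02 Å at the reactant end of the path and arrives at H1-N1 measuring 1.16 Å at the transition state.

Lengths tell you where the atoms are, so look at the electrons next. The charges are IAO charges and the bond orders are of Wiberg's kind, in the IAO basis. The two bonds drawn double on the left show C6-N1 with a bond order of 2.20 at the transition state and C3-O9 with a bond order of 1.46. Which way does charge run? Partner A has given up 0.20 e of charge at the transition state, and partner B has taken up 0.20 e of charge at the transition state. Among the frontier orbitals, the gap from the HOMO of partner A to the LUMO of partner B, 4.7 eV, is smaller than the gap from the HOMO of partner B to the LUMO of partner A, 8.3 eV. On partner A, the path opens with N1 with a charge of -0.55 e at the reactant end of the path and reaches N1 with a charge of -0.39 e at the transition state. On partner B, it opens with O9 with a charge of -0.36 e at the reactant end of the path and reaches O9 with a charge of -0.46 e at the transition state.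

One question remains: how far has each bond come? Begin with the two that form. C2-C3 has made 45% of its change in bond order, and O9-H1 has made 36% of its change in bond order. Then take the two that break. C2-C6 has made 67% of its change in bond order, and H1-N1 has made 38% of its change in bond order. At the transition state, C2-C6 is further along than H1-N1, and H1-N1 and O9-H1 are about equally far along at the transition state. The blind forecast that the carbon-carbon rearrangement would trail the hydrogen transfer does not hold: by bond order, the hydrogen transfer trails. The four forming and breaking bonds have made 47% of their change in bond order on average at the transition state. The blind forecast that the transition state would be central holds: the saddle point is central. On the same geometries the more reliable ωB97M-V/def2-TZVP puts this step's barrier about 8 kcal/mol higher than B3LYP-D3(BJ)/def2-SVP does, which would make it about 75 kcal/mol.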